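`Cl[C:3]1=[CH:8][CH:7]=[CH:9]C1.FC(F)(F)[CH:1]=[O:6]>>FC(F)(F)[C@@H:1]1[C@:3]2(Cl)C[C@@H:9]([CH:7]=[CH:8]2)[O:6]1`

`Cl[C:3]1=[CH:8][CH:7]=[CH:9]C1.C[CH:1]=[O:6]>>C[C@H:1]1[C@@:3]2(Cl)C[C@H:9]([CH:7]=[CH:8]2)[O:6]1`

The pair shown is made of two reactions of a single class: each time, from left to right as drawn, a hetero-Diels-Alder reaction of a diene with a heterodienophile.

The single change between the two drawings is the group on C1: the trifluoromethyl member has a trifluoromethyl group there, the methyl member a methyl group. Two molecules stand on the left-hand side of each reaction. One is the diene, a chlorinated cyclopentadiene shared by both members: a five-membered ring with chlorine on C3, double bonds C3-C8 and C7-C9, and an unlabelled methylene carbon linking C9 back to C3. The other is the heterodienophile, an aldehyde with its double bond between C1 and O6. One molecule, a bicycle, stands on the right-hand side. The bond changes are alike in both members. Two bonds form: C3-C1 and C9-O6. The double bonds C3-C8, C7-C9 and C1-O6 each drop to a single bond, and C8-C7 rises to a double bond. The new six-membered ring runs through C1, C3, C8, C7, C9 and O6, with the methylene carbon bridging C3 and C9. The changed group sits directly on C1 on both sides. On the left C1 is the aldehyde carbon; on the right it is a ring carbon. Either way the group stands on an atom whose bonds change.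

Neither the level nor the medium changes: each number is a reaction energy at B3LYP-D3(BJ)/def2-SVP in the gas phase; the four numbers rest on the structures optimised at B3LYP-D3(BJ)/def2-SVP, on which the harmonic frequencies are computed at the same level; one definition serves both members: right-hand side less left-hand side, taken between the separate, relaxed molecules of the two sides; lower means more negative or less positive, and a lower member is named only where the two differ by more than 1.0 kcal/mol; in the zero-point-corrected energy each molecule's electronic energy is raised by the zero-point energy of its harmonic vibrations.

In electronic energy the trifluoromethyl member shows a reaction energy of -16.6 kcal/mol, the methyl member one of -9.2 kcal/mol; the two differ by 7.4 kcal/mol, with the trifluoromethyl member the lower.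

The trifluoromethyl member has a reaction energy of -11.9 kcal/mol in the zero-point-corrected energy, the methyl member one of -4.0 kcal/mol: a difference of 7.9 kcal/mol, and the trifluoromethyl member lies lower.

On paper, the methyl member's reaction forwards and the trifluoromethyl member's backwards add up to an exchange, whose energy is the methyl member's reaction energy less the trifluoromethyl member's.

Between electronic energy and the zero-point-corrected energy the shifts in reaction energy are +4.7 kcal/mol for the trifluoromethyl member, +5.2 kcal/mol for the methyl member; that takes the difference from +7.4 kcal/mol to +7.9 kcal/mol: a change of 0.5 kcal/mol.

Within the class (1,373 counted pairs from 1,245 reactions), signs aside, the median is 5.4 kcal/mol for a reaction energy's shift and 0.2 kcal/mol for a difference's change, and 0.4 kcal/mol bounds the change in eight pairs out of ten; for the 977 pairs that can be ranked in electronic energy, the ranking in the zero-point-corrected energy is the same in 948, reversed in none and too close to call in 29; the pairs counted for the class include this pair.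

If a pair is a new one of this class, the difference in electronic energy serves as the estimate in the zero-point-corrected energy, to within 0.4 kcal/mol eight times out of ten; the lower member stays the lower in 948 of 977 pairs that can be ranked; single reaction energies are shifted at least twice as much, 5.4 kcal/mol against 0.2 kcal/mol in the median; the accuracy of the harmonic treatment is not what these counts test.

Held against that rule, this pair's difference changes by 0.5 kcal/mol, outside the rule's 0.4 kcal/mol; the trifluoromethyl member stays the lower member, in electronic energy and in the zero-point-corrected energy.

How often such an estimate holds was counted on some computed cases of the class; for further cases it may hold less often.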